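I start from the bonds in `CC(=O)[C:7](C)=[N+:1]=[N-:5].CC/[CH:9]=[N:4]/C>>CC[C@H:9]1[C@:7](C)(C(C)=O)[N:1]=[N:5][N:4]1C`: C7-C9 has to form, and N5-N4 has to form. No bond is drawn as broken outright. C7-N1 drops to a single bond, and C9-N4 drops to a single bond. C7 carries a methyl group and the carbonyl group, C9 carries an ethyl group, and N4 carries a methyl group. The product is a ring of five atoms: C7, C9, N4, N5 and N1.

The step drawn here, read from left to right, is a 1,3-dipolar cycloaddition of a diazo compound to an imine.

Now the structures behind the energies. The calculation locates the saddle point and the minima on both sides at B3LYP-D3(BJ)/def2-SVP in the gas phase. At that saddle point the reacting atoms form a ring of five atoms, and the carbonyl group on C7 is s-trans to the reacting C7-N1 double bond. Every other level is a single point on those geometries.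

Two questions are open. How high is the barrier at each level? And how far does each single point stand from the level of the geometry?

Energies are given in electronic energy at B3LYP-D3(BJ)/def2-SVP in the gas phase and a barrier is counted from the separated molecules, unless something else is named. My starting number is a barrier of 22.2 kcal/mol at B3LYP-D3(BJ)/def2-SVP in the gas phase, in electronic energy, above the separated molecules. The first single point brings a barrier of 20.4 kcal/mol at B3LYP-D3(BJ)/6-31G(d)//B3LYP-D3(BJ)/def2-SVP in the gas phase, in electronic energy, above the separated molecules. The second brings a barrier of 25.2 kcal/mol at B3LYP-D3(BJ)/def2-TZVP//B3LYP-D3(BJ)/def2-SVP in the gas phase, in electronic energy, above the separated molecules. The series goes on with a barrier of 24.2 kcal/mol at ωB97X-D/def2-SVP//B3LYP-D3(BJ)/def2-SVP in the gas phase, in electronic energy, above the separated molecules, and then with a barrier of 27.0 kcal/mol at ωB97X-D/def2-TZVP//B3LYP-D3(BJ)/def2-SVP in the gas phase, in electronic energy, above the separated molecules. Closing the series, I have a barrier of 27.1 kcal/mol at M06-2X/def2-TZVP//B3LYP-D3(BJ)/def2-SVP in the gas phase, in electronic energy, above the separated molecules.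

Now the two ends of the path. For the step itself I start with a -18.2 kcal/mol reaction energy at B3LYP-D3(BJ)/def2-SVP in the gas phase, in electronic energy, between the separate, relaxed molecules of the two sides. The first two single points bring a -18.6 kcal/mol reaction energy at B3LYP-D3(BJ)/6-31G(d)//B3LYP-D3(BJ)/def2-SVP in the gas phase, in electronic energy, between the separate, relaxed molecules of the two sides and a -11.4 kcal/mol reaction energy at B3LYP-D3(BJ)/def2-TZVP//B3LYP-D3(BJ)/def2-SVP in the gas phase, in electronic energy, between the separate, relaxed molecules of the two sides. The next two bring a -26.5 kcal/mol reaction energy at ωB97X-D/def2-SVP//B3LYP-D3(BJ)/def2-SVP in the gas phase, in electronic energy, between the separate, relaxed molecules of the two sides and a -20.3 kcal/mol reaction energy at ωB97X-D/def2-TZVP//B3LYP-D3(BJ)/def2-SVP in the gas phase, in electronic energy, between the separate, relaxed molecules of the two sides. The series closes with a -18.2 kcal/mol reaction energy at M06-2X/def2-TZVP//B3LYP-D3(BJ)/def2-SVP in the gas phase, in electronic energy, between the separate, relaxed molecules of the two sides.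

That leaves the second question, and I take the single points in the order I used for the barriers. For the first one, set against B3LYP-D3(BJ)/def2-SVP, B3LYP-D3(BJ)/6-31G(d)//B3LYP-D3(BJ)/def2-SVP lowers the barrier, counted from the separated molecules, by 1.8 kcal/mol; both barriers are in electronic energy in the gas phase. For the second, set against B3LYP-D3(BJ)/def2-SVP, B3LYP-D3(BJ)/def2-TZVP//B3LYP-D3(BJ)/def2-SVP raises the barrier, counted from the separated molecules, by 3.0 kcal/mol; both barriers are in electronic energy in the gas phase. With the third single point, set against B3LYP-D3(BJ)/def2-SVP, ωB97X-D/def2-SVP//B3LYP-D3(BJ)/def2-SVP raises the barrier, counted from the separated molecules, by 2.0 kcal/mol; both barriers are in electronic energy in the gas phase. With the fourth, set against B3LYP-D3(BJ)/def2-SVP, ωB97X-D/def2-TZVP//B3LYP-D3(BJ)/def2-SVP raises the barrier, counted from the separated molecules, by 4.8 kcal/mol; both barriers are in electronic energy in the gas phase. And with the fifth, set against B3LYP-D3(BJ)/def2-SVP, M06-2X/def2-TZVP//B3LYP-D3(BJ)/def2-SVP raises the barrier, counted from the separated molecules, by 4.9 kcal/mol; both barriers are in electronic energy in the gas phase.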